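`[H]/N=[C:4]([N:9]=[O:3])/[CH:5]=C/O`

Student: How high does the barrier come out when the vinyl carbon C5 moves from C4 to N9, and how near did a forecast made from the drawings alone get?

Let me begin with what the forecaster had in front of it. It had the reactant `[H]/N=[C:4]([N:9]=[O:3])/[CH:5]=C/O`, the product `[NH+]#[C:4][N:9]([O-:3])/[CH:5]=C/O`, the list of changing bonds, and the method and medium to be used. It had no energy, no distance and no bond order from the calculation.

The drawings themselves say this. In the reactant C4 carries the imine nitrogen, the nitroso nitrogen N9 and the carbon C5 of the hydroxyvinyl group. In the product C5 sits on N9. The bond C5-N9 forms and C4-C5 breaks. The product is drawn with a positive formal charge on the terminal nitrogen and a negative one on O3, while the reactant is drawn without formal charges.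

The forecaster pictured C5 bridging C4 and N9 in a three-centre arrangement. It reasoned that the three-membered arrangement would be costly, that the carbon-carbon bond to be broken should be a strong one, and that the separation of charge would have to be built up with no solvent to help. From these points the forecaster concluded that the climb would be a demanding one. The forecaster also expected the charge-separated product to lie above the neutral reactant in energy. It reasoned that the transition state should therefore look like the product. C4-C5 was expected to be stretched beyond a normal single bond, and C5-N9 was expected to be fairly short already, with C5 closer to nitrogen than to the carbon it leaves.

Now to the calculation, starting with geometry. In the optimised saddle point three of the four labelled atoms form a ring, and the new bond shows a C5-N9 distance of 1.56 Å at the transition state. On this distance, the forecast of 1.85 Å for C5-N9 is 0.29 Å longer than the calculated value. The bond that is given up has a C4-C5 distance of 1.46 Å at the reactant end of the path, and the saddle point shows a C4-C5 distance of 1.72 Å at the transition state. The forecast of 1.95 Å for C4-C5 is 0.23 Å longer than the calculated value.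

How far have the two bonds come in terms of bond order? One convention is needed for that: charges are IAO charges and bond orders are Wiberg bond orders in the IAO basis. Counted this way, C5-N9 has covered 74% of the way to its product bond order at the transition state, and C4-C5 has covered 53% of the way to its product bond order. In addition, on average the two forming and breaking bonds stand at 64% of their change in bond order. As for where the saddle point lies between the two ends, the blind forecast that the transition state would be late holds: the saddle point is late.

That leaves the energies, and a word on how they are counted: what follows is electronic energy at B3LYP-D3(BJ)/def2-SVP in the gas phase wherever nothing else is named, with each barrier counted from the minimum at the reactant end of the path. Between the two ends the calculation finds a 27.0 kcal/mol reaction energy in electronic energy between the minima at the two ends of the path at B3LYP-D3(BJ)/def2-SVP in the gas phase. Two other functionals were tried on the same geometries, one giving a barrier of 61.2 kcal/mol in electronic energy above the minimum at the reactant end of the path at M06-2X/def2-TZVP//B3LYP-D3(BJ)/def2-SVP in the gas phase. The other yields a barrier of 63.9 kcal/mol in electronic energy above the minimum at the reactant end of the path at ωB97M-V/def2-TZVP//B3LYP-D3(BJ)/def2-SVP in the gas phase. At the method of the geometries themselves the climb comes out as a barrier of 60.3 kcal/mol in electronic energy above the minimum at the reactant end of the path at B3LYP-D3(BJ)/def2-SVP in the gas phase. Regarding that height, the blind forecast of 38.0 kcal/mol for the barrier in electronic energy above the minimum at the reactant end of the path at B3LYP-D3(BJ)/def2-SVP in the gas phase lies 22.3 kcal/mol under the calculated value.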